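`CC[C:5]1=[C:3](C(F)(F)F)[O:4][C:1](=[O:7])[C:9]1=[O:6]>>CC[C:5]([C:3](C(F)(F)F)=[O:4])=[C:9]=[O:6].[C-:1]#[O+:7]`

`COC(=O)[C:5]1=[C:3](C(F)(F)F)[O:4][C:1](=[O:7])[C:9]1=[O:6]>>COC(=O)[C:5]([C:3](C(F)(F)F)=[O:4])=[C:9]=[O:6].[C-:1]#[O+:7]`

Each of the two reactions drawn here, read from left to right, is a loss of carbon monoxide from a furan-2,3-dione to an alpha-oxoketene.

What stays the same in the ethyl member and the methoxycarbonyl member is the ring and everything the reaction does to it. Each starts from a five-membered ring of four carbons and one oxygen. Walk round it: O4 is joined to C1, which carries the carbonyl oxygen O7; C1 is joined to C9, which carries the carbonyl oxygen O6; C9 is joined to C5; C5 is double-bonded to C3; and C3 closes back onto O4. C3 also carries a trifluoromethyl group in both members. Two bonds break: O4-C1 and C1-C9. That takes C1 out of the ring with O7 still attached, and the pair leaves as carbon monoxide. In the drawn products, C1-O7 rises to a triple bond, C3-O4 rises to a double bond, C5-C3 drops to a single bond and C9-C5 rises to a double bond. C3 ends up as a ketone carbon, and C5, C9 and O6 make up the ketene end. The one group that is changed sits on C5: ethyl in the ethyl member, methoxycarbonyl in the methoxycarbonyl member. C5 is in neither of the breaking bonds. It stands next to C9, one end of C1-C9, and its bonds to C9 and C3 both switch between single and double in the drawing. The other product is the open-chain ketene, with the changed group on C5.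

Both levels use one set of geometries, optimised at B3LYP-D3(BJ)/def2-SVP; the numbers compared are electronic energies in the gas phase; at 1.0 kcal/mol or less a gap counts as too close to call; for either member a barrier is the height above the reactant at its lowest located minimum.

At B3LYP-D3(BJ)/def2-SVP one finds a barrier of 28.4 kcal/mol for the ethyl member and of 23.9 kcal/mol for the methoxycarbonyl member: the methoxycarbonyl member has the lower barrier, by 4.5 kcal/mol.

The ethyl member comes to a barrier of 24.9 kcal/mol at B3LYP-D3(BJ)/def2-TZVP, the methoxycarbonyl member to one of 20.5 kcal/mol: the two lie 4.4 kcal/mol apart, and the methoxycarbonyl member has the lower barrier.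

The ethyl member's barrier moves by -3.5 kcal/mol from B3LYP-D3(BJ)/def2-SVP to B3LYP-D3(BJ)/def2-TZVP, the methoxycarbonyl member's by -3.4 kcal/mol; with its sign, as the methoxycarbonyl member's barrier less the ethyl member's, the gap reads -4.5 kcal/mol and then -4.4 kcal/mol: a move of 0.1 kcal/mol.

For the 345 pairs counted in this class, which 238 reactions make up, 3.4 kcal/mol is the median size of a barrier's move and 0.2 kcal/mol that of a gap's; eight of ten gaps move by 0.7 kcal/mol or less; of the 196 pairs whose gap is called at B3LYP-D3(BJ)/def2-SVP, the order at B3LYP-D3(BJ)/def2-TZVP is the same in 179, the reverse in none and too close to call in 17; this pair is among those counted.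

Should a further pair of this class come up, carry the gap over from B3LYP-D3(BJ)/def2-SVP to B3LYP-D3(BJ)/def2-TZVP unchanged and allow 0.7 kcal/mol, which covers eight cases of ten; the barriers themselves move at least twice as far: 3.4 kcal/mol in the median against 0.2 kcal/mol; these numbers leave aside how near either level comes to the truth.

Here the gap moves by 0.1 kcal/mol, which is within the allowance of 0.7 kcal/mol; and the order stands: the lower barrier is the methoxycarbonyl member's at B3LYP-D3(BJ)/def2-SVP and at B3LYP-D3(BJ)/def2-TZVP.

How often such an estimate holds was counted on some computed cases of the class; for further cases it may hold less often.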